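Which bonds change when the ring of `C=C1C(=O)NC1C` comes apart, how far is the barrier of this step corrected, and what margin stays for a further step of its class? The step as drawn is `C=[C:9]1[C:8](=O)[NH:7][CH:3]1C>>[H]/[N:7]=[CH:3]/C.C=[C:9]=[C:8]=O`: C3 bears a methyl group and one hydrogen, N7 bears one hydrogen, C8 bears the carbonyl oxygen, and C9 bears a methylene group outside the ring. The class of this step gathers steps that start from one molecule, drawn from two public data sets and recomputed at one level, in each of which, as here, a carbon-carbon bond breaks, a carbon-nitrogen bond breaks, a carbon-carbon single bond becomes a double bond and a carbon-nitrogen single bond becomes a double bond. The class takes in which changing bonds share an atom and leaves out all else in a structure; in size the members go up to 9 non-hydrogen atoms. The reactant is a lactam: C3, N7, C8 and C9 close a ring of four atoms, with the amide link between N7 and C8. One molecule gives two. C3-C9 breaks and N7-C8 breaks, and these are opposite sides of the ring. At the saddle point the reacting atoms form a ring of four atoms. C3-N7 rises to a double bond in the imine `[H]/[N:7]=[CH:3]/C`, where C3 now bears a second bond to N7 in place of its bond to C9. C8-C9 rises to a double bond in the open chain `C=[C:9]=[C:8]=O`, a ketene: C9 now bears two double bonds, one to its methylene carbon and one to C8, and C8 bears two double bonds, one to C9 and one to oxygen. B3LYP-D3(BJ)/def2-SVP, gas phase, for energies, geometries and harmonic frequencies alike; in this class one molecule passes through the saddle point, and both barriers count from the minimum at the reactant end of the path. The zero-point energy is the vibrational energy left at absolute zero; the saddle point's share less the starting point's is added to the electronic barrier. This step's barrier is 74.1 kcal/mol in electronic energy and 70.9 kcal/mol with zero-point energy: a correction of -3.2 kcal/mol. 77 steps of the class are counted: their median correction is -3.1 kcal/mol, and four of five run from -3.9 kcal/mol to -1.9 kcal/mol; this step's correction lies inside that range. An estimate for a further step of the class: its electronic barrier with 3.1 kcal/mol taken off, give or take 1.2 kcal/mol; at least four counted steps in five bear that out. What the median correction gives here, 71.0 kcal/mol, misses the computed 70.9 kcal/mol by 0.1 kcal/mol: inside the margin.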